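What happens, bond by bond, in this reaction: `CC[C:7]1=[C:8](C(F)(F)F)[C@H:3]2CC[C@@H:4]1[C:2]2=[O:5]>>CC[C:7]1=[CH:4]CC[CH:3]=[C:8]1C(F)(F)F.[C-:2]#[O+:5]`?

Start with the groups on and next to the reacting atoms. C7 carries an ethyl group and C8 a trifluoromethyl group, and these two carbons share the one carbon-carbon double bond of the reactant. Beside them stand C3 and C4. Each of these bears one hydrogen and a methylene carbon, and the two methylene carbons are bonded to each other. C3 is bonded to C8, and C4 to C7. C2 is the carbonyl carbon: it is doubly bonded to O5, bears no hydrogen, and its two single bonds run to C3 and C4.

As drawn, from left to right, this step is a cheletropic loss of carbon monoxide from a cyclic ketone to a diene.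

Now read the skeleton of the ketone `CC[C:7]1=[C:8](C(F)(F)F)[C@H:3]2CC[C@@H:4]1[C:2]2=[O:5]`. It is bicyclic, and C3 and C4 are its bridgeheads. Three bridges link them: C2 alone, the pair C8 and C7, and the two methylene carbons. The atoms C3, C8, C7 and C4 and the two methylene carbons make up a six-membered ring, and C2 spans that ring, closing two five-membered rings.

Then come the changes. C3-C2 breaks and C4-C2 breaks, so C2 departs with O5 as carbon monoxide, `[C-:2]#[O+:5]`. There C2-O5 is drawn as a triple bond, with a formal negative charge on C2 and a formal positive charge on O5. Within the six-membered ring, C3-C8 rises to a double bond, C7-C4 rises to a double bond, and C8-C7 drops to a single bond. The diene `CC[C:7]1=[CH:4]CC[CH:3]=[C:8]1C(F)(F)F` is that ring, now free of its bridge and bearing two new double bonds, with one hydrogen left on each of C3 and C4.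

Counted from the reactant at its lowest located minimum; in this class one molecule passes through the saddle point; all at B3LYP-D3(BJ)/def2-SVP, geometries and harmonic frequencies too, as an ideal gas at 298.15 K and 1 atm. The Gibbs free energy of activation is the electronic barrier plus the changes in zero-point energy and thermal enthalpy, plus the entropy term, which is minus the temperature times the change in entropy. A correction of -2.1 kcal/mol leads from 34.9 kcal/mol in electronic energy to 32.8 kcal/mol in free energy. 383 reactions of the class are counted: their median correction is -3.0 kcal/mol, and four of five run from -3.6 kcal/mol to -2.4 kcal/mol; here it lies over that range. Among these reactions a correction of -3.0 kcal/mol brought the electronic barrier to the one in free energy, within a margin of 0.6 kcal/mol, in at least four cases in five. Here: 34.9 kcal/mol less 3.0 kcal/mol leaves 31.9 kcal/mol, against 32.8 kcal/mol computed: 0.9 kcal/mol apart, outside the margin.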